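The forecaster had the structures, the bonds that change, the level and the medium in front of it, and it saw no number of the calculation. Here is the step, read from left to right: `COC(=O)Oc1c[cH:2][cH:4][cH:1][c:10]1[O:3][CH2:7][CH:6]=[CH2:8]>>COC(=O)OC1=C[CH:2]=[CH:4][C@H:1]([CH2:8][CH:6]=[CH2:7])[C:10]1=[O:3]`.

As drawn, from left to right, this step is a Claisen-type [3,3]-sigmatropic rearrangement of an allyl vinyl or allyl aryl ether, sulfide or amine.

What can be read off the drawing? In the reactant O3 links ring carbon C10 to the allyl chain, and C7 of that chain carries the C6-C8 double bond. Ring carbon C1 stands next to C10, and the methyl carbonate group stands on the other ring neighbour of C10. C1-C8 forms and O3-C7 breaks. C10-O3 rises to a double bond, C7-C6 rises to a double bond and C6-C8 drops to a single bond. The atoms C1, C10, O3, C7, C6 and C8 make up a ring of six in which these changes run.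

How high should the barrier be? The forecaster reasoned that the ring must give up its delocalization energy on the way to the dienone. It expected this to make the step harder than the same shift in an aliphatic vinyl ether. It thought the methyl carbonate group too remote from C1 and C8 to change the picture. On these two points the forecaster guessed a value for the free-energy barrier.

What should the saddle point look like? The forecaster reasoned that the loss of delocalization would delay carbon-carbon bond formation relative to carbon-oxygen cleavage. It expected a long C1-C8 and a stretched O3-C7. It concluded that both bonds would stand about midway between their reactant and product values. The transition state would then be central.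

How long is the forming bond at the saddle point? The optimised structure has C1-C8 measuring 2.25 Å at the transition state. The forecast of 2.25 Å for C1-C8 came out exactly right, which counts as a hit. The path ends with C1-C8 measuring 1.58 Å at the product end of the path.

And the breaking bond? The path begins with O3-C7 measuring 1.42 Å at the reactant end of the path, and the saddle point has O3-C7 measuring 2.17 Å at the transition state. The forecast of 1.95 Å for O3-C7 came out 0.22 Å too short.

How far have the two bonds come? By bond order is meant the Wiberg bond order in the IAO basis, by charge the IAO charge, at B3LYP-D3(BJ)/def2-SVP. C1-C8 stands at 37% of its change in bond order at the transition state, while O3-C7 stands at 71% of its change in bond order. On average the two forming and breaking bonds stand at 54% of their change in bond order. The blind forecast that the transition state would be central holds: the transition state is central. The path has a single stage.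

What do the other bonds of the ring show at that point? The saddle point carries a C10-O3 bond order of 1.46 at the transition state and a C1-C10 bond order of 1.18. On the allyl side stand a C7-C6 bond order of 1.51 and a C6-C8 bond order of 1.44. The motion across the saddle has a single imaginary frequency of 340i cm-1, and of the stretching of the two forming and breaking bonds in the imaginary mode, C1-C8 makes up 53%.

What does the oxygen carry? The reactant has O3 with a charge of -0.33 e at the reactant end of the path, and the saddle point has O3 with a charge of -0.45 e at the transition state.

How high is the climb? The level is PBE0-D3(BJ)/def2-SVP//B3LYP-D3(BJ)/def2-SVP in the gas phase, the energies are given in free energy (harmonic, 1 atm) and a barrier is counted from the minimum at the reactant end of the path, unless something else is named. For the whole step the calculation has a reaction energy that comes to 9.5 kcal/mol between the minima at the two ends of the path, in free energy (harmonic, 1 atm) at PBE0-D3(BJ)/def2-SVP//B3LYP-D3(BJ)/def2-SVP in the gas phase. At B3LYP-D3(BJ)/def2-SVP, in electronic energy, the SMD (solvation model based on density) continuum model of toluene in place of the gas phase moves the barrier, counted from the reactant at its lowest located minimum, by 0.3 kcal/mol: the two values count as about the same. At B3LYP-D3(BJ)/def2-SVP, in electronic energy, the SMD (solvation model based on density) continuum model of acetonitrile in place of the gas phase moves the barrier, counted from the reactant at its lowest located minimum, by 0.3 kcal/mol: the two values count as about the same. Now the free-energy barrier across the functionals and basis sets: the barrier in free energy (harmonic, 1 atm) above the minimum at the reactant end of the path in the gas phase, always with the saddle point and the minima on both sides as optimised at B3LYP-D3(BJ)/def2-SVP, comes to 30.1 kcal/mol at B3LYP-D3(BJ)/def2-SVP, 28.8 kcal/mol at B3LYP-D3(BJ)/6-31G(d), 33.2 kcal/mol at PBE0-D3(BJ)/def2-TZVP, 37.8 kcal/mol at ωB97M-V/def2-TZVP and 33.7 kcal/mol at PBE0-D3(BJ)/def2-SVP. The blind forecast of 33.0 kcal/mol for the barrier in free energy (harmonic, 1 atm) above the minimum at the reactant end of the path at PBE0-D3(BJ)/def2-SVP//B3LYP-D3(BJ)/def2-SVP in the gas phase came out 0.7 kcal/mol too low, which counts as a hit.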